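Which groups sit on the reacting atoms? The reaction as drawn is `Fc1cc(F)cc(/[CH:2]=[S+:4]/[O-:3])c1.CS[CH:1]=[CH2:9]>>CS[C@@H:1]1[C@@H:2](c2cc(F)cc(F)c2)[S:4][O:3][CH2:9]1`. The sulfine carbon C2 bears one hydrogen and a phenyl ring with two fluorine substituents, and S4 stands between C2 and O3. On the alkene, C1 bears the methylthio group and C9 is the methylene end.

As drawn, from left to right, this step is a 1,3-dipolar cycloaddition of a sulfine (a thiocarbonyl oxide) to an alkene.

Which bonds are new? C2-C1 forms and O3-C9 forms, and these two bonds close a ring of five atoms: C1, C2, S4, O3 and C9. The transition state on this path is exo, with the methylthio group as the reference group.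

What might one foresee from these structures? The forecaster reasoned that the methylthio group would make the alkene electron-rich. It reasoned that the fluorinated ring would make the sulfine carbon a better electrophilic partner. The forecaster expected the energy gap between the partners to be flattened by that ring. From these effects the forecaster inferred a value for the barrier. The forecaster reasoned that a carbon-carbon pi bond and the weak carbon-sulfur pi bond would be traded for two strong sigma bonds. It expected the lost conjugation between the sulfine and the aryl ring to count against that trade. The forecaster concluded that the step would be exothermic.

How high is the barrier? Unless something else is named, an energy here is an electronic energy at ωB97M-V/def2-TZVP on geometries from B3LYP-D3(BJ)/def2-SVP in the gas phase, and a barrier is counted from the separated molecules. The calculation gives a barrier of 21.3 kcal/mol in electronic energy above the separated molecules at ωB97M-V/def2-TZVP//B3LYP-D3(BJ)/def2-SVP in the gas phase. The blind forecast of 14.0 kcal/mol for the barrier in electronic energy above the separated molecules at ωB97M-V/def2-TZVP//B3LYP-D3(BJ)/def2-SVP in the gas phase lies 7.3 kcal/mol under the calculated value.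

What happens to that number as the kind of energy changes? The first correction leads to a barrier of 22.8 kcal/mol in electronic energy with zero-point energy above the separated molecules at ωB97M-V/def2-TZVP//B3LYP-D3(BJ)/def2-SVP in the gas phase. Next comes a barrier of 22.2 kcal/mol in enthalpy above the separated molecules at ωB97M-V/def2-TZVP//B3LYP-D3(BJ)/def2-SVP in the gas phase.

The free energy of activation is the enthalpy of activation minus the temperature times the entropy of activation. For this step the calculation arrives at a barrier of 36.2 kcal/mol in free energy (harmonic, 1 atm) above the separated molecules at ωB97M-V/def2-TZVP//B3LYP-D3(BJ)/def2-SVP in the gas phase. A separate treatment of the low modes yields a barrier of 37.0 kcal/mol in free energy (low modes after Grimme, 1 atm) above the separated molecules at ωB97M-V/def2-TZVP//B3LYP-D3(BJ)/def2-SVP in the gas phase. A change of standard state leads to a barrier of 34.3 kcal/mol in free energy (harmonic, 1 M) above the separated molecules at ωB97M-V/def2-TZVP//B3LYP-D3(BJ)/def2-SVP in the gas phase. Both changes at once bring a barrier of 35.1 kcal/mol in free energy (low modes after Grimme, 1 M) above the separated molecules at ωB97M-V/def2-TZVP//B3LYP-D3(BJ)/def2-SVP in the gas phase.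

Where does the step lead? The two sides have a reaction energy in electronic energy between the separate, relaxed molecules of the two sides at ωB97M-V/def2-TZVP//B3LYP-D3(BJ)/def2-SVP in the gas phase that comes to -32.9 kcal/mol. The blind forecast of -30.0 kcal/mol for the reaction energy in electronic energy between the separate, relaxed molecules of the two sides at ωB97M-V/def2-TZVP//B3LYP-D3(BJ)/def2-SVP in the gas phase lies 2.9 kcal/mol over the calculated value. The path has a reaction energy in electronic energy between the minima at the two ends of the path at ωB97M-V/def2-TZVP//B3LYP-D3(BJ)/def2-SVP in the gas phase that comes to -26.0 kcal/mol. The same two minima also show a reaction energy in electronic energy between the minima at the two ends of the path at B3LYP-D3(BJ)/def2-SVP in the gas phase that comes to -28.7 kcal/mol.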